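Look at this step with me: `c1c(cc2c(OCC2)c1)C(=O)/[CH:7]=[CH:2]/C(OCC)=O.[cH:4]1[cH:3][cH:5][cH:8]o1>>CCOC(=O)[C@H:2]1[C@H:7](C(=O)c2ccc3c(c2)CCO3)[C@@H:4]2O[C@H:8]1[CH:5]=[CH:3]2`.

The forecaster reasoned that the furan would be a poor diene, since it would give up its ring stabilisation on reaction and that should raise the barrier. This is a Diels-Alder reaction. The forecaster saw the drawings, the changing bonds, the method and the questions, and no number.

What can you read off the drawing yourself? C2 carries the ester group and C7 carries the aryl ketone. Two new bonds form, C2-C8 and C7-C4, and C2-C7 falls to a single bond. In the product the ring oxygen bridges C4 and C8, and C5-C3 is drawn as a double bond.

What pulls the other way? The forecaster argued that the two acceptors on the alkene would offset the weakness of the furan. It judged the aryl ketone to be the stronger acceptor. It thought dispersion and contacts between the carbonyl groups and the furan would help too. The forecaster reasoned that electronic energies would carry no entropy penalty. From that balance the forecaster inferred a value for the barrier.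

And which end of the alkene? The forecaster reasoned that the ketone would polarise the alkene and make C2 the more electrophilic end. Charge should flow from the furan into the ketone as C2-C8 develops, and C7 should gain enolate-like character. The forecaster concluded that C2-C8 would be the shorter of the two bonds at the transition state and C7-C4 the longer. It assumed ketone and ester would differ enough for a clear gap between the two lengths.

Now for the calculation. Gas-phase electronic energy is meant, counted from the separate molecules. A neural network potential named OrbMol v2 provided geometries and energies. The potential imitates ωB97M-V with def2-TZVPD. Energies and geometries both include a correction from a small network taught on like steps at the potential's target DFT level.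

Overall, the step comes out at an energy of reaction of -14.4 kcal/mol, between the separated, relaxed molecules of the two sides. How high is the climb? The computation gives a 14.6 kcal/mol barrier. The blind forecast of 13.0 kcal/mol for the barrier came out 1.6 kcal/mol too low. One starting conformer underlies the barrier.

GFN2-xTB gave both the charges and the Wiberg bond orders. How far have the bonds changed? The two new bonds show a bond order of 0.38 for C2-C8 in the transition structure and a bond order of 0.36 for C7-C4. The alkene bond of the substrate has a bond order of 1.39 for C2-C7. Around the furan ring you find a bond order of 1.28 for C8-C5, a bond order of 1.57 for C5-C3 and a bond order of 1.29 for C3-C4.

What about the distances? The product has C2-C8 of length 1.56 Å in the path's last minimum and C7-C4 at 1.57 Å at the end of the path. The optimised saddle structure has C2-C8 measuring 2.08 Å in the transition structure. The forecast of 2.02 Å for C2-C8 proved 0.06 Å too short. The other new bond comes in with C7-C4 of length 2.12 Å at the transition state. The forecast of 2.48 Å for C7-C4 turned out 0.36 Å too long.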